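In `CS[C:3]([O:7][C:1](C)(C)[CH:4]=[CH2:6])=[S:8]>>CS[C:3](=[O:7])[S:8][CH2:6][CH:4]=[C:1](C)C`, you watch S8-C6 form and O7-C1 break. What does the drawing tell you about those atoms? In the reactant, C3 carries a methylthio group, a double bond to S8 and a single bond to O7. O7 leads on to C1, which bears two methyl groups and the vinyl unit of C4 and C6. Now count along the chain: S8, C3, O7, C1, C4, C6. That chain has six atoms, and its two ends are the atoms of the new bond. What else has to change? C3-O7 rises to a double bond and S8-C3 drops to a single bond. At the other end of the chain, C1-C4 rises to a double bond and C4-C6 drops to a single bond.

The step drawn here, read from left to right, is a concerted [3,3] rearrangement of an O-allylic thiono compound to the S-allylic thiolo compound.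

At the saddle point the reacting atoms form a ring of six atoms, a chair. The saddle point and the minima on both sides were optimised at B3LYP-D3(BJ)/def2-SVP in the gas phase, and every other level you will meet here is a single point on those geometries. What is open? How high is the barrier at that level? What does each other level give? And how far does each of those numbers lie from the first one?

One convention for all that comes: barriers are counted from the reactant at its lowest located minimum; unless something else is named they are given in electronic energy, in the gas phase, at B3LYP-D3(BJ)/def2-SVP. How high is the barrier, then? The calculation gives a barrier of 18.5 kcal/mol in electronic energy above the reactant at its lowest located minimum at B3LYP-D3(BJ)/def2-SVP in the gas phase.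

What do the other levels give? One entry keeps the functional of the geometry and changes the basis set: you get a barrier of 16.9 kcal/mol in electronic energy above the reactant at its lowest located minimum at B3LYP-D3(BJ)/def2-TZVP//B3LYP-D3(BJ)/def2-SVP in the gas phase. Another functional with that same basis set brings a barrier of 20.6 kcal/mol in electronic energy above the reactant at its lowest located minimum at PBE0-D3(BJ)/def2-TZVP//B3LYP-D3(BJ)/def2-SVP in the gas phase. Two further entries share one functional and differ in basis set, and here you find a barrier of 24.2 kcal/mol in electronic energy above the reactant at its lowest located minimum at M06-2X/6-311+G(d,p)//B3LYP-D3(BJ)/def2-SVP in the gas phase. Its partner comes to a barrier of 25.3 kcal/mol in electronic energy above the reactant at its lowest located minimum at M06-2X/def2-TZVP//B3LYP-D3(BJ)/def2-SVP in the gas phase. The last entry has the basis set of the geometry and another functional, with a barrier of 24.9 kcal/mol in electronic energy above the reactant at its lowest located minimum at ωB97X-D/def2-SVP//B3LYP-D3(BJ)/def2-SVP in the gas phase.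

Now the step as a whole: what separates the two sides? You start from a -16.0 kcal/mol reaction energy in electronic energy between the separate, relaxed molecules of the two sides at B3LYP-D3(BJ)/def2-SVP in the gas phase. Taking the levels in the same order, your list goes on with a -18.4 kcal/mol reaction energy in electronic energy between the separate, relaxed molecules of the two sides at B3LYP-D3(BJ)/def2-TZVP//B3LYP-D3(BJ)/def2-SVP in the gas phase and a -19.1 kcal/mol reaction energy in electronic energy between the separate, relaxed molecules of the two sides at PBE0-D3(BJ)/def2-TZVP//B3LYP-D3(BJ)/def2-SVP in the gas phase. Then come a -15.1 kcal/mol reaction energy in electronic energy between the separate, relaxed molecules of the two sides at M06-2X/6-311+G(d,p)//B3LYP-D3(BJ)/def2-SVP in the gas phase and a -15.5 kcal/mol reaction energy in electronic energy between the separate, relaxed molecules of the two sides at M06-2X/def2-TZVP//B3LYP-D3(BJ)/def2-SVP in the gas phase. It closes with a -16.2 kcal/mol reaction energy in electronic energy between the separate, relaxed molecules of the two sides at ωB97X-D/def2-SVP//B3LYP-D3(BJ)/def2-SVP in the gas phase.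

Back to the barrier, and to the last question: how far does each level lie from the level of the geometry? Take the entries in the same order again. For the entry that changes only the basis set, in electronic energy in the gas phase, the change from B3LYP-D3(BJ)/def2-SVP to B3LYP-D3(BJ)/def2-TZVP//B3LYP-D3(BJ)/def2-SVP lowers the barrier, counted from the reactant at its lowest located minimum, by 1.6 kcal/mol. Next, in electronic energy in the gas phase, the change from B3LYP-D3(BJ)/def2-SVP to PBE0-D3(BJ)/def2-TZVP//B3LYP-D3(BJ)/def2-SVP raises the barrier, counted from the reactant at its lowest located minimum, by 2.1 kcal/mol. For the first of the pair that shares a functional, in electronic energy in the gas phase, the change from B3LYP-D3(BJ)/def2-SVP to M06-2X/6-311+G(d,p)//B3LYP-D3(BJ)/def2-SVP raises the barrier, counted from the reactant at its lowest located minimum, by 5.7 kcal/mol. For its partner, in electronic energy in the gas phase, the change from B3LYP-D3(BJ)/def2-SVP to M06-2X/def2-TZVP//B3LYP-D3(BJ)/def2-SVP raises the barrier, counted from the reactant at its lowest located minimum, by 6.8 kcal/mol. And for the last entry, in electronic energy in the gas phase, the change from B3LYP-D3(BJ)/def2-SVP to ωB97X-D/def2-SVP//B3LYP-D3(BJ)/def2-SVP raises the barrier, counted from the reactant at its lowest located minimum, by 6.4 kcal/mol.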